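Both reactants are open-chain dienes, `C[C:3](C)=[C:7](N)/[CH:5]=[C:1](/C)N` for the methyl member and `C[C:3](C)=[C:7](N)/[CH:5]=[CH:1]\N` for the hydrogen member, and each closes to a four-membered ring, `C[C:1]1(N)[CH:5]=[C:7](N)[C:3]1(C)C` and `C[C:3]1(C)[C:7](N)=[CH:5][CH:1]1N` respectively. In both, C3 carries two methyl groups, C7 and C1 each carry an amino group, and C5 carries a hydrogen. The new bond C1-C3 closes the ring, C7-C3 drops to a single bond, C7-C5 rises to a double bond and C1-C5 drops to a single bond. The one change sits directly on a reacting atom: C1 carries a methyl group in the methyl member and a hydrogen in the hydrogen member, and C1 is one end of the new bond.

From the structures, the forecaster expected this methyl group to matter at the new bond. It reasoned that C1-C3 in the methyl member would join two carbons that each bear no hydrogen. The forecaster argued that such a pair would be harder to bring into bonding distance than a pair with one hydrogen left. It expected the extra methyl group to feel the two methyl groups on C3 at the transition state. The forecaster also thought that this group would stabilise the reactant alkene slightly and bring no comparable benefit in the product. It reasoned that part of this loss would already be felt at the transition state. The forecaster concluded that the hydrogen member would have the lower barrier, and it guessed a figure for that gap.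

Energies are given in electronic energy at ωB97M-V/def2-TZVP//B3LYP-D3(BJ)/def2-SVP in the gas phase, unless something else is named, and a barrier is counted from the minimum at the reactant end of the path. The blind forecast that the hydrogen member would have the lower barrier does not hold: the barrier in electronic energy above the minimum at the reactant end of the path at ωB97M-V/def2-TZVP//B3LYP-D3(BJ)/def2-SVP in the gas phase for the hydrogen member, 51.5 kcal/mol, is higher than that for the methyl member, 49.8 kcal/mol. As to the gap itself, the blind forecast of 2.5 kcal/mol for the gap by which the hydrogen member would lie below the other, both barriers taken in electronic energy above the minimum at the reactant end of the path at ωB97M-V/def2-TZVP//B3LYP-D3(BJ)/def2-SVP in the gas phase, came out 4.2 kcal/mol too large. Replacing the hydrogen on C1 by a methyl group is the whole difference between the members, and in the calculation the barrier in electronic energy above the minimum at the reactant end of the path at ωB97M-V/def2-TZVP//B3LYP-D3(BJ)/def2-SVP in the gas phase of the methyl member lies 1.7 kcal/mol below that of the hydrogen member.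

The bond to ask about at each transition state is the one that joins C3 to the carbon bearing the varied group. Bond orders are Wiberg bond orders in the IAO basis, at B3LYP-D3(BJ)/def2-SVP. The share of its change in bond order that C3-C1 has made at the transition state of the hydrogen member, 46%, and the share of its change in bond order that C1-C3 has made at the transition state of the methyl member, 46%, are about the same. Along the path as a whole, the transition state is central in both members. At the product end of the path, the reaction energy in electronic energy between the minima at the two ends of the path at ωB97M-V/def2-TZVP//B3LYP-D3(BJ)/def2-SVP in the gas phase for the hydrogen member, 7.6 kcal/mol, is lower than that for the methyl member, 10.2 kcal/mol.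

A second pair of barriers closes the comparison. The methyl member shows a 46.8 kcal/mol barrier in electronic energy above the minimum at the reactant end of the path at B3LYP-D3(BJ)/def2-SVP in the gas phase for the methyl member. The hydrogen member shows a 48.3 kcal/mol barrier in electronic energy above the minimum at the reactant end of the path at B3LYP-D3(BJ)/def2-SVP in the gas phase for the hydrogen member.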